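Look at both sides of this step: `C/[CH:7]=[CH:9]/[N-:3][N+:1]#[C:8]c1ccc(Cl)cc1>>C[C@@H:7]1[CH:9]=[N:3][N:1]=[C:8]1c1ccc(Cl)cc1`. Which groups sit at the reacting atoms? C8 carries a phenyl ring with a chlorine para to it, and C7 carries a methyl group and one hydrogen. As drawn, from left to right, this step is a 1,5-electrocyclisation of an N-vinyl nitrile imine. What is the molecule on the left? It is an open chain, the nitrile imine, with a negative formal charge on N3 and a positive one on N1. N1 is triply bonded to C8, N3 is bonded to the vinyl carbon C9, and C9 is doubly bonded to C7. The methyl group and N3 stand trans across that double bond as drawn. What stands on the right? You see one neutral molecule, a five-membered ring of three carbons and two nitrogens, with the two nitrogens adjacent. Which bond is new? C8-C7 forms and closes that ring. Which bonds are gone? None breaks as drawn. C9-C7 drops to a single bond. N3-C9 rises to a double bond. C8-N1, triple on the left, is double on the right. On the right, C7 has four different partners and is a stereocentre, drawn with one definite configuration. Reaction energies are differences between the reactant and the product, each at its lowest located minimum; one set of geometries, optimised at B3LYP-D3(BJ)/def2-SVP, serves both levels; all energies are electronic energies in the gas phase. The reaction energy of this step is -36.7 kcal/mol at B3LYP-D3(BJ)/def2-SVP, -49.8 kcal/mol at ωB97M-V/def2-TZVP; the shift is -13.1 kcal/mol. Among the 153 steps counted for this class, the shift has its median at -11.4 kcal/mol; -12.7 kcal/mol to -10.4 kcal/mol holds eight of ten; this step, one of those counted, lies under that span. As to a further step of the class, the class's rule gives that step's reaction energy at ωB97M-V/def2-TZVP as the one at B3LYP-D3(BJ)/def2-SVP less 11.4 kcal/mol, allowing 1.3 kcal/mol, as far as that span reaches from the median; it is the shift's spread that the margin measures: how near either level comes to the true value is another matter. On this step: -36.7 kcal/mol less 11.4 kcal/mol gives -48.1 kcal/mol, against -49.8 kcal/mol at ωB97M-V/def2-TZVP, 1.7 kcal/mol away, outside the margin; taken over unchanged, the value at B3LYP-D3(BJ)/def2-SVP would lie 13.1 kcal/mol from the one at ωB97M-V/def2-TZVP.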